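`CC[C:7]([CH:2]=[CH2:5])=[CH2:1].O=C[C:4](Br)=[CH2:8]`

Six carbon atoms make up the ring in which the bonds change at the saddle point: C1, C7, C2 and C5 from the diene `C=CC(=C)CC`, and C8 and C4 from the bromo-substituted enal `C=C(Br)C=O`. Written with labels, the step is `CC[C:7]([CH:2]=[CH2:5])=[CH2:1].O=C[C:4](Br)=[CH2:8]>>CC[C:7]1=[CH:2][CH2:5][CH2:8][C@:4](Br)(C=O)[CH2:1]1`. Two bonds form, C5-C8 and C1-C4. Within the diene, C5-C2 drops to a single bond and C7-C1 drops to a single bond, while C2-C7 rises to a double bond. In the other partner, C8-C4 drops to a single bond. C7 carries the ethyl group; C4 carries both the bromine atom and the formyl group and becomes a stereocentre of the product `CCC1=CCC[C@](Br)(C=O)C1`, whose carbocycle has six members as drawn. The diene reacts in its s-cis form, and the saddle point located is the exo one.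

The structures say which bonds change; they give no energy. How high does the saddle point lie above the two separate molecules? How much energy does the ring closure release? And how does each answer depend on the level at which it is evaluated? The saddle point and the minima on both sides were optimised at a single level, and every other level enters as a single point on those geometries. As to conventions, what follows is electronic energy at B3LYP-D3(BJ)/def2-SVP in the gas phase wherever nothing else is named, with each barrier counted from the separated molecules.

At the geometry's own level the calculation finds a barrier of 8.4 kcal/mol in electronic energy above the separated molecules at B3LYP-D3(BJ)/def2-SVP in the gas phase. The accompanying quantity for the whole step is a reaction energy in electronic energy between the separate, relaxed molecules of the two sides at B3LYP-D3(BJ)/def2-SVP in the gas phase that comes to -50.0 kcal/mol.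

The levels that keep a small basis set are taken next. The first of them yields a barrier of 18.3 kcal/mol in electronic energy above the separated molecules at B3LYP/def2-SVP//B3LYP-D3(BJ)/def2-SVP in the gas phase. Here, set against B3LYP-D3(BJ)/def2-SVP, B3LYP/def2-SVP//B3LYP-D3(BJ)/def2-SVP raises the barrier, counted from the separated molecules, by 10.0 kcal/mol, both in electronic energy in the gas phase. For the two sides of the step this level has a reaction energy in electronic energy between the separate, relaxed molecules of the two sides at B3LYP/def2-SVP//B3LYP-D3(BJ)/def2-SVP in the gas phase that comes to -40.8 kcal/mol. The following single point returns a barrier of 12.1 kcal/mol in electronic energy above the separated molecules at M06-2X/6-31G(d)//B3LYP-D3(BJ)/def2-SVP in the gas phase. In this case, set against B3LYP-D3(BJ)/def2-SVP, M06-2X/6-31G(d)//B3LYP-D3(BJ)/def2-SVP raises the barrier, counted from the separated molecules, by 3.8 kcal/mol, both in electronic energy in the gas phase. It is paired with a reaction energy in electronic energy between the separate, relaxed molecules of the two sides at M06-2X/6-31G(d)//B3LYP-D3(BJ)/def2-SVP in the gas phase that comes to -54.7 kcal/mol.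

Two triple-zeta levels remain. One of them leads to a barrier of 9.4 kcal/mol in electronic energy above the separated molecules at PBE0-D3(BJ)/def2-TZVP//B3LYP-D3(BJ)/def2-SVP in the gas phase, and beside it stands a reaction energy in electronic energy between the separate, relaxed molecules of the two sides at PBE0-D3(BJ)/def2-TZVP//B3LYP-D3(BJ)/def2-SVP in the gas phase that comes to -52.9 kcal/mol. The other assigns the step a barrier of 16.2 kcal/mol in electronic energy above the separated molecules at ωB97M-V/def2-TZVP//B3LYP-D3(BJ)/def2-SVP in the gas phase. Its value for the step as a whole is a reaction energy in electronic energy between the separate, relaxed molecules of the two sides at ωB97M-V/def2-TZVP//B3LYP-D3(BJ)/def2-SVP in the gas phase that comes to -50.0 kcal/mol. For this final comparison, set against B3LYP-D3(BJ)/def2-SVP, ωB97M-V/def2-TZVP//B3LYP-D3(BJ)/def2-SVP raises the barrier, counted from the separated molecules, by 7.8 kcal/mol, both in electronic energy in the gas phase.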